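Study notes, one step. In `C[C:9]#[CH:5].CC(C)C[S:3][OH:6]>>CC(C)C[S@:3](/[CH:5]=[CH:9]/C)=[O:6]`, C9-H6 forms, C5-S3 forms and O6-H6 breaks. The step drawn here, read from left to right, is a syn addition of a sulfenic acid to an alkyne over five centres, giving the vinyl sulfoxide. Partner A is `[CH:5]#[C:9]C`, which bears C5 and C9, and partner B is `CC(C)C[S:3][OH:6]`, which bears S3, H6 and O6.

Now the atoms. In partner A, C9 carries the methyl group and C5 carries the terminal hydrogen, and C9-C5 is drawn triple. In partner B, S3 carries the isobutyl group and O6, and H6 sits on O6. On the right of the arrow, C9-C5 is drawn double. There C9 holds the former H6 and the methyl group, while C5 holds its own hydrogen and S3. The sulfur-oxygen link, drawn single on the left, is drawn double on the right. So H6 has to pass from O6 to C9, and S3 has to bond to C5.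

Open questions. Does all this happen in a single stage? How long are the three bonds at the saddle point? Which partner gives electrons? What does it cost to bend each partner into shape? How high is the barrier, and where does the step end?

The path runs in one stage. The optimised saddle point has a single imaginary frequency of 878i cm-1 and 1.46 Å for C9-H6 and 2.34 Å for C5-S3 and 1.16 Å for O6-H6 at the transition state. What moves in that mode? C9-H6 makes up 55% of the stretching of the three forming and breaking bonds in the imaginary mode, O6-H6 makes up 44% of the stretching of the three forming and breaking bonds in the imaginary mode and C5-S3 makes up 1% of the stretching of the three forming and breaking bonds in the imaginary mode. What about the hydrogen's two bonds along the path? Along the path O6-H6 and C9-H6 change together.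

The bond orders are of Wiberg's kind, in the IAO basis and the charges are IAO charges, at B3LYP-D3(BJ)/def2-SVP. How far has each bond come? C9-H6 has made 37% of its change in bond order at the transition state, O6-H6 has made 38% of its change in bond order and C5-S3 has made 47% of its change in bond order. On average the three forming and breaking bonds stand at 40% of their change in bond order, and the saddle point is central. The triple bond of partner A shows a bond order of 2.35 for C9-C5 at the transition state.

On to the electrons. One pairing of frontier orbitals has a gap of 7.2 eV from the HOMO of partner A to the LUMO of partner B at B3LYP-D3(BJ)/def2-SVP, and the other has a gap of 7.4 eV from the HOMO of partner B to the LUMO of partner A at B3LYP-D3(BJ)/def2-SVP. Partner B has S3 with a charge of 0.31 e at the reactant end of the path, then S3 with a charge of 0.62 e at the transition state. Partner A has C9 with a charge of -0.01 e at the reactant end of the path, then C9 with a charge of -0.16 e at the transition state.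

Now the energies. The setting, unless another is named: electronic energy, B3LYP-D3(BJ)/def2-TZVP//B3LYP-D3(BJ)/def2-SVP, the gas phase, with a barrier measured from the complex of the two partners. And the cost of bending? The electronic distortion energy of partner A at B3LYP-D3(BJ)/def2-SVP in the gas phase, 19.4 kcal/mol, and that of partner B, 18.8 kcal/mol, are about the same. Against that stands an electronic interaction energy of -26.8 kcal/mol between the two distorted partners at the transition state at B3LYP-D3(BJ)/def2-SVP in the gas phase.

How high is the barrier? The barrier in electronic energy above the complex of the two partners in the gas phase, always with the saddle point and the minima on both sides as optimised at B3LYP-D3(BJ)/def2-SVP, comes to 19.8 kcal/mol at B3LYP-D3(BJ)/def2-SVP, 23.9 kcal/mol at M06-2X/def2-TZVP, 15.8 kcal/mol at PBE0-D3(BJ)/def2-TZVP, 23.2 kcal/mol at ωB97M-V/def2-TZVP and 19.3 kcal/mol at B3LYP-D3(BJ)/def2-TZVP. What about a continuum medium around the pair? At B3LYP-D3(BJ)/def2-SVP, in electronic energy, the SMD (solvation model based on density) continuum model of toluene in place of the gas phase raises the barrier, counted from the separated molecules, by 1.6 kcal/mol. For the other medium, at B3LYP-D3(BJ)/def2-SVP, in electronic energy, the SMD (solvation model based on density) continuum model of acetonitrile in place of the gas phase raises the barrier, counted from the separated molecules, by 3.1 kcal/mol.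

Where does the step end? Back in the gas phase, the calculation arrives at a reaction energy that comes to -24.9 kcal/mol between the minima at the two ends of the path, in electronic energy at B3LYP-D3(BJ)/def2-TZVP//B3LYP-D3(BJ)/def2-SVP in the gas phase.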